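`F/[C:7]([CH3:1])=[CH:6]/[CH:4]=[CH:3]\[CH:10]=[CH:9]\F`

A: At first sight the forecaster pictured a chain of seven atoms with three double bonds.

B: Which chain?

A: The one from the methyl carbon C1 through C7, C6, C4, C3 and C10 to C9: `F/[C:7]([CH3:1])=[CH:6]/[CH:4]=[CH:3]\[CH:10]=[CH:9]\F>>F[C:7](=[CH2:1])/[CH:6]=[CH:4]\[CH:3]=[CH:10]/[CH2:9]F`

B: Where are the fluorines?

A: One sits on C7 and the other on C9.

A: As drawn, from left to right, this step is a [1,7]-sigmatropic hydrogen shift.

B: What changes as drawn?

A: The H1-C1 bond breaks and the H1-C9 bond forms. C1-C7, C6-C4 and C3-C10 each rise to a double bond, while C7-C6, C4-C3 and C10-C9 each drop to a single bond.

B: What cost did the forecaster see in moving that hydrogen?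

A: The forecaster expected the hydrogen to pass over the face of a helically twisted triene. It reasoned that the twist should cost little beyond the usual price of distorting a conjugated system.

B: And the two fluorines?

A: The forecaster argued that the fluorine on C7 should slightly weaken the departing carbon-hydrogen bond and ease the barrier. It reasoned that the fluorine on C9 should make the receiving end a poorer acceptor and counteract that gain.

B: What barrier would that leave?

A: A free-energy barrier near that of the unsubstituted triene would remain, in the forecaster's view.

B: And the shape of the transition state?

A: The forecaster reasoned that the product would trade a vinyl fluoride for an allylic fluoride on a saturated carbon. It expected a mildly favourable step and a transition state close to the midpoint. It also expected H1 to sit roughly equidistant from C1 and C9 and a little closer to C1.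

B: Now the calculation. Take the bond that breaks.

A: The calculation starts from an H1-C1 distance of 1.10 Å at the reactant end of the path. The optimised saddle point has an H1-C1 distance of 1.39 Å at the transition state. The forecast of 1.38 Å for H1-C1 was 0.01 Å too short, which counts as a hit.

B: And the bond that forms?

A: The same structure has an H1-C9 distance of 1.36 Å. The forecast of 1.42 Å for H1-C9 was 0.06 Å too long, which counts as a hit. The path ends at an H1-C9 distance of 1.11 Å at the product end of the path.

B: How far have those two bonds come?

A: By bond order is meant the Wiberg bond order in the IAO basis, by charge the IAO charge, at B3LYP-D3(BJ)/def2-SVP. The saddle point holds H1-C1 with a bond order of 0.43 at the transition state and H1-C9 with a bond order of 0.47. H1-C1 has made 54% of its change in bond order, and H1-C9 has made 51% of its change in bond order. H1-C1 and H1-C9 are about equally far along at the transition state. On average the two forming and breaking bonds stand at 53% of their change in bond order at the transition state.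

B: Where does that place the saddle point on the path?

A: On that question, the blind forecast that the transition state would be central holds: the transition state is central.

B: What does the carbon chain look like there?

A: Along the chain stand C1-C7 with a bond order of 1.35 at the transition state, C6-C4 with a bond order of 1.44 and C3-C10 with a bond order of 1.47. Their neighbours in the chain have C7-C6 with a bond order of 1.38, C4-C3 with a bond order of 1.39 and C10-C9 with a bond order of 1.31.

B: What charges do the three atoms of the shift carry?

A: For the migrating atom the calculation sets H1 with a charge of 0.15 e at the reactant end of the path beside H1 with a charge of 0.15 e at the transition state. The carbon it leaves has C1 with a charge of -0.41 e at the reactant end of the path and C1 with a charge of -0.37 e at the transition state. The carbon that receives it has C9 with a charge of 0.16 e at the reactant end of the path and C9 with a charge of 0.09 e at the transition state.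

B: Is there any pause on the way across?

A: The path has a single stage.

B: That leaves the height of the climb.

A: Unless something else is named, an energy here is a free energy (low modes after Grimme, 1 atm) at ωB97M-V/def2-TZVP on geometries from B3LYP-D3(BJ)/def2-SVP in the gas phase, and a barrier is counted from the reactant at its lowest located minimum. The calculation gives a barrier of 31.6 kcal/mol in free energy (low modes after Grimme, 1 atm) above the reactant at its lowest located minimum at ωB97M-V/def2-TZVP//B3LYP-D3(BJ)/def2-SVP in the gas phase. The blind forecast of 23.0 kcal/mol for the barrier in free energy (low modes after Grimme, 1 atm) above the reactant at its lowest located minimum at ωB97M-V/def2-TZVP//B3LYP-D3(BJ)/def2-SVP in the gas phase was 8.6 kcal/mol too low.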